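`CC[C:2]#[N+:9][CH2-:8].C[C@@H](Br)[CH:5]=[O:6]`

Start from the bonds C2-C5, C8-O6 and C5-O6, and read what happens to each of them in `CC[C:2]#[N+:9][CH2-:8].C[C@@H](Br)[CH:5]=[O:6]>>CC[C:2]1=[N:9][CH2:8][O:6][C@H:5]1[C@@H](C)Br`. As drawn, from left to right, this step is a 1,3-dipolar cycloaddition of a nitrile ylide to a carbonyl group. You find C2-C5 and C8-O6 as new bonds on the product side, and C5-O6 drops to a single bond. Is any link between two atoms gone altogether? None is. What are you looking at on the left? `[CH2-:8][N+:9]#[C:2]CC` is the nitrile ylide: C2 carries an ethyl group and a triple bond to N9, N9 carries the formal plus charge, and C8, a methylene end, carries the formal minus charge. Its partner, `C[C@@H](Br)[CH:5]=[O:6]`, is an aldehyde with its carbonyl group at C5 and O6, and C5 bears a hydrogen and a carbon that holds a bromine and a methyl group. And on the right? `CC[C:2]1=[N:9][CH2:8][O:6][C@H:5]1[C@@H](C)Br` is a neutral molecule with a five-membered ring that has one oxygen and one nitrogen among its atoms. Where have the formal charges gone? Neither N9 nor C8 has one on the product side, and the drawing now has a double bond between C2 and N9. C5 is drawn with a defined configuration on the right and with none on the left. The level is B3LYP-D3(BJ)/def2-SVP in the gas phase, for geometries and harmonic frequencies too; throughout this class two molecules become one; for both reaction energies the reactant side's energy is taken off the product side's: a difference between the separate, relaxed molecules of the two sides; free energies are for ideal gases at 298.15 K, each species at 1 atm. This step's reaction energy is -59.1 kcal/mol in electronic energy and -39.2 kcal/mol in free energy: a correction of +19.9 kcal/mol. The entropy term alone comes to +15.5 kcal/mol: the product is one molecule where two moved and turned freely, and that motion is now vibration; the remaining +4.4 kcal/mol of the correction comes from zero-point energy and thermal enthalpy. Over 22,021 computed steps of every class in which two molecules become one (up to 28 non-hydrogen atoms), the middle one of the corrections is +18.1 kcal/mol; four in five stay between +16.1 kcal/mol and +19.7 kcal/mol; for a similar step of a class not counted here: add 18.1 kcal/mol to its electronic reaction energy; margin 2.0 kcal/mol. That margin comes from the classes counted, most of them cycloadditions, and does not hold for every class: many steps that join two molecules add only about 15 kcal/mol. Set apart as this class, 51 counted steps show a median correction of +19.9 kcal/mol, with +18.4 kcal/mol to +20.6 kcal/mol for four in five; the step told here stands inside that range. The reaction energy in free energy of a further step of this class is estimated by its electronic reaction energy plus 19.9 kcal/mol, the margin being 1.5 kcal/mol, as far as that range reaches from the median; it is the correction's spread that the margin measures: how accurate the reaction energy is at this level is another matter. The coarser rule, worked on this step, gives -41.0 kcal/mol where the calculation has -39.2 kcal/mol: 1.8 kcal/mol apart, inside the coarser rule's margin of 2.0 kcal/mol. The class's rule on this step: -59.1 kcal/mol plus 19.9 kcal/mol gives -39.2 kcal/mol, which is the computed value to the tenth; the nearer estimate is the class's.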